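Which bonds have to be made and broken in `C[C:7]1(C)[C:6](=O)[O:3][C@H:2]1C1CCC1>>C[C:7](C)=[CH:2]C1CCC1.O=[C:6]=[O:3]`?

The step drawn here, read from left to right, is a loss of carbon dioxide from a beta-lactone ([2+2] cycloreversion to an alkene).

Two bonds break, C7-C6 and C2-O3, and no new bond joins atoms that were apart in the reactant. That reactant is a neutral lactone whose four-membered ring holds three carbons and one oxygen. In the ring, C7 is joined to the carbonyl carbon C6, C6 to the ring oxygen O3, O3 to C2, and C2 to C7. The carbonyl oxygen stands outside the ring. C7 bears two methyl groups and no hydrogen. C2 bears one hydrogen and a cyclobutyl group, and it is the drawn stereocentre. The cyclobutyl group is joined to C2 through one of its own ring carbons. The product side has two separate neutral molecules. In one of them, C7-C2 rises to a double bond, giving a trisubstituted alkene with no stereocentre drawn. The other is carbon dioxide, where O3-C6 rises to a double bond and C6 has two oxygens as its partners.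

Both levels are run on one set of geometries, from B3LYP-D3(BJ)/def2-SVP; the comparison is of electronic energies in the gas phase; by reaction energy is meant the difference between the separate, relaxed molecules of the two sides.

This step's reaction energy reads -8.3 kcal/mol at B3LYP-D3(BJ)/def2-SVP and -13.9 kcal/mol at B3LYP-D3(BJ)/def2-TZVP; that is a shift of -5.6 kcal/mol.

Over 172 counted steps of this class, the shift has a median of -6.0 kcal/mol, eight of ten from -6.7 kcal/mol to -5.1 kcal/mol; among those counted, this step lies inside that span.

For a further step in this class, its reaction energy at B3LYP-D3(BJ)/def2-SVP less 6.0 kcal/mol stands for the one at B3LYP-D3(BJ)/def2-TZVP, allowing 0.9 kcal/mol (how far that span reaches from its median); what the margin covers is the shift's spread among the counted steps, not the error of either level.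

Worked on this step, -8.3 kcal/mol less 6.0 kcal/mol makes -14.3 kcal/mol; the calculation at B3LYP-D3(BJ)/def2-TZVP has -13.9 kcal/mol, 0.4 kcal/mol away, inside the margin.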